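`[Pd+:2](<-[P:3](C)(C)C)(<-[OH:6][B-:4](O)([c:5]1ccc(F)cc1)O)[c:1]1c(C(=C2NCCCCN2)C(=O)c2ccc(cc2)F)c(c(c(c1F)C#N)F)C#N`

Next to the metal sit an aryl ring on C1, a phosphine on P3 and a hydroxy oxygen, O6, that belongs to a boronate. The aryl ring carries fluorines and nitriles, and beside C1 it holds a side chain: a ketone with a fluorophenyl group on one flank and, on the other, a carbon doubly bonded into a ring with two nitrogens. Here is the step: `[Pd+:2](<-[P:3](C)(C)C)(<-[OH:6][B-:4](O)([c:5]1ccc(F)cc1)O)[c:1]1c(C(=C2NCCCCN2)C(=O)c2ccc(cc2)F)c(c(c(c1F)C#N)F)C#N>>[Pd:2]([c:1]1c(C(=C2NCCCCN2)C(=O)c2ccc(cc2)F)c(C#N)c(c(c1F)C#N)F)(<-[OH:6][B:4](O)O)(<-[P:3](C)(C)C)[c:5]1ccc(F)cc1`.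

Behind both energies and geometries stands a neural network potential, OrbMol v2. The phosphine is trimethylphosphine, bound through P3. Boron B4 holds its oxygens and a fluorophenyl ring through C5, and O6 links this unit to the metal. The drawing puts a positive charge on Pd2 and a negative charge on B4 at the start, and the end form carries neither. At the start C5 is bound to B4 and already reaches the fourth site on Pd2. The change drawn is a transmetalation from a bound boronate. C5 leaves B4 for Pd2. In the end drawing Pd2 holds both aryl rings and the phosphine, and the boron unit stays attached through O6.

How far has each bond travelled at the top of the barrier? What faces what around Pd2? What does the step cost?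

Pd2-C5 is 2.36 Å in the starting form, 2.17 Å at the top of the barrier and 2.06 Å in the final form. C5-B4 is 1.66 Å in the starting form and 2.03 Å at the top of the barrier. The total of the angles between the oxygens at B4 reads 343° at the top of the barrier, against 329° in the starting form and 360° in the final form. The potential imitates ωB97M-V in def2-TZVPD. Around Pd2, C5 faces P3 and O6 faces C1 at the top of the barrier. In the starting form the angle C1-Pd2-O6 is 173°, at the top of the barrier 173°, in the final form 174°. Barriers start from the starting minimum, in gas-phase electronic energy, where nothing else is named. This step has a barrier of 11.7 kcal/mol in electronic energy and a barrier of 11.1 kcal/mol in free energy at 298 K, Grimme's treatment of low modes. One initial conformer underlies the barrier. The end lies 6.8 kcal/mol below the start in electronic energy, and in free energy at 298 K the end lies at -6.7 kcal/mol against the start. Against that stands 18.5 kcal/mol in electronic energy for the reverse step. No further arrangement of the groups round palladium was computed.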